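`[BH3-:4][NH3+:1].C1COC([C:5](C2CC2)=[O:9])O1>>[BH2:4][NH2:1].C1COC([C@@H:5](C2CC2)[OH:9])O1`

`[BH3-:4][NH3+:1].Brc1ccc([C:5](C2CC2)=[O:9])cc1>>[BH2:4][NH2:1].Brc1ccc([C@@H:5](C2CC2)[OH:9])cc1`

Taken from left to right as drawn, the one reaction is a transfer of two hydrogens from an amine borane to a carbonyl group and so is the other.

One change separates the two: the group on C5, which is a 1,3-dioxolan-2-yl group in the 1,3-dioxolan-2-yl member and a 4-bromophenyl group in the 4-bromophenyl member. Left-hand side, both members: the amine borane, H4 on B4 and H1 on N1, and a carbonyl compound with C5 double-bonded to O9, C5 also carrying a cyclopropyl ring and the changed group. Right-hand side, both members: the boron-nitrogen molecule, with B4 and N1 each left with two hydrogens, and an alcohol. New on the right: H4-C5 and H1-O9. Gone: B4-H4 and H1-N1. C5-O9 drops to a single bond. Position of the group, worth keeping straight: on both sides it is attached directly to C5, an atom whose bonds change. In the 1,3-dioxolan-2-yl member, the attached atom is the ring carbon between the two oxygens of a five-membered ring, and those oxygens are further off. In the 4-bromophenyl member, the attached atom is a carbon of a benzene ring, and the bromine stands further off, on the ring carbon opposite.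

Reactants and products keep the structures optimised at B3LYP-D3(BJ)/def2-SVP, at whichever level their energy is computed; one definition serves both members: right-hand side less left-hand side, taken between the separate, relaxed molecules of the two sides; what is compared throughout is the electronic reaction energy in the gas phase; reaction energies are ranked with their signs, the more negative being the lower, and not ranked at 1.0 kcal/mol or less apart.

The 1,3-dioxolan-2-yl member has a reaction energy of -21.2 kcal/mol at B3LYP/def2-SVP, the 4-bromophenyl member one of -12.4 kcal/mol; the difference comes to 8.8 kcal/mol, and the lower value belongs to the 1,3-dioxolan-2-yl member.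

At B3LYP-D3(BJ)/def2-SVP, -21.4 kcal/mol is computed as the reaction energy of the 1,3-dioxolan-2-yl member, -13.2 kcal/mol as that of the 4-bromophenyl member; the 1,3-dioxolan-2-yl member's reaction energy is the lower of the two, by 8.2 kcal/mol.

Run the 4-bromophenyl member's reaction forwards and the 1,3-dioxolan-2-yl member's backwards, on paper: the energy of that exchange is the 4-bromophenyl member's reaction energy less the 1,3-dioxolan-2-yl member's.

As the level changes, the 1,3-dioxolan-2-yl member's reaction energy shifts by -0.2 kcal/mol, the 4-bromophenyl member's by -0.8 kcal/mol; the difference was +8.8 kcal/mol and becomes +8.2 kcal/mol: a change of 0.6 kcal/mol.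

From 249 reactions of this class 271 pairs were formed and counted: 0.3 kcal/mol is the median size of a difference's change, 0.5 kcal/mol that of a reaction energy's shift; in eight pairs out of ten the change is 0.6 kcal/mol or less; ranking is possible at B3LYP/def2-SVP for 202 pairs: at B3LYP-D3(BJ)/def2-SVP the ranking comes out the same in 187, opposite in none, too close to call in 15; that count includes this pair.

If a further pair from the class is to be judged, estimate the difference at B3LYP-D3(BJ)/def2-SVP by the one at B3LYP/def2-SVP; eight times out of ten the two lie within 0.6 kcal/mol; the lower member stays the lower in 187 of 202 pairs that can be ranked; for a single reaction energy the median shift is 0.5 kcal/mol, above the difference's 0.3 kcal/mol yet under two times that; the counts compare one setting with the other and give no verdict on either level.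

For this pair the rule is off by 0.6 kcal/mol, a miss within the 0.6 kcal/mol that covers eight pairs in ten; at B3LYP/def2-SVP as at B3LYP-D3(BJ)/def2-SVP, the lower reaction energy belongs to the 1,3-dioxolan-2-yl member.

How often such an estimate holds was counted on some computed cases of the class; for further cases it may hold less often.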